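What could the forecaster see, and what stayed out of its sight? It had the structures and the list of bonds that change, and it had no number from the calculation. The step as drawn is `c1(Cl)c(ccc(Cl)c1)-c1ncccc1[CH:3]=[O:4].C1[CH:10]=[C:7]([N:5]2[C@H]([C:1](=O)[OH:2])CCC2)CCC1>>Clc1c(-c2ncccc2[C@H:3]([OH:4])[C@H:10]2/[C:7](CCCC2)=[N+:5]2\CCC[C@H]2[C:1]([O-:2])=O)ccc(c1)Cl`. What happens here is an addition of a proline enamine to an aldehyde.

What can anyone read off these drawings? In the substrate, C3 is the formyl carbon and O4 is its oxygen. In the cyclohexanone proline enamine, N5 sits on C7, the double bond joins C7 and C10, and H2 sits on O2 of the carboxylic acid. Between the two sides, C3-C10 forms, O4-H2 forms and H2-O2 breaks. The drawn product bears a positive charge on N5 and a negative charge on O2.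

What has to be known first is how hard this step is. The forecaster reasoned that the pyridine ring and the dichlorophenyl group would activate the aldehyde. It thought that N5 would push strongly into the double bond. The forecaster expected the acid to bind the carbonyl oxygen and preorganise the two molecules. It judged that separating charge would be costly, and it reasoned that a proton moving within one cyclic transition state would spare the step any bare alkoxide. It concluded with one figure for the barrier.

What then has to be known about the shape of the transition state? The forecaster reasoned that the carbonyl would have to pyramidalise before O4 became basic enough to take the proton, so C3-C10 should be fairly advanced. The forecaster argued that alkoxide character would make O4 far more basic than O2. It expected a late proton transfer, with O4-H2 shorter than the remaining distance to O2.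

Those were the expectations; the answers need a stated footing. The measure is gas-phase free energy (1 atm, 298 K, Grimme's treatment of low modes), from the complex of both partners, save where noted. The neural network potential OrbMol v2 provided the energies and structures.

How large is the barrier, then? The step has a barrier of 7.6 kcal/mol. The blind forecast of 12.0 kcal/mol for the barrier turned out 4.4 kcal/mol too high. And how do the two sides compare? The step comes with a -4.6 kcal/mol reaction energy from start to end of the path. The path started from a single starting conformer.

Now the geometry, beginning with the carbon-carbon bond. The new bond shows a C3-C10 separation of 1.57 Å at the end of the path and C3-C10 at 2.01 Å at the saddle point. The guess of 2.02 Å for C3-C10 proved 0.01 Å too long.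

A length alone leaves open how much bonding is present, so a second measure is needed. GFN2-xTB yielded the bond orders, of Wiberg's kind. The saddle point has a bond order of 0.41 for C3-C10 at the saddle. What of the bonds around it? In the enamine part the calculation gives a bond order of 1.33 for C7-C10 and a bond order of 1.37 for N5-C7. The two oxygen-bearing groups show a bond order of 1.45 for O4-C3 and a bond order of 1.23 for O2-C1.

That leaves the proton, and the question of where H2 stands. The bond to O2 shows an H2-O2 distance of 0.98 Å at the path's reactant end and H2-O2 at 1.03 Å at the transition state. The two bonds to H2 carry a bond order of 0.69 for H2-O2 and a bond order of 0.15 for O4-H2. Which oxygen is nearer to H2 in the transition state? H2-O2 in the transition state, 1.03 Å, is shorter than O4-H2, 1.52 Å. The bond to O4 shows O4-H2 measuring 1.00 Å at the path's end and O4-H2 at 1.52 Å at the transition state. The forecast of 1.15 Å for O4-H2 lay 0.37 Å too short. The potential mimics ωB97M-V in def2-TZVPD. A correction fitted to DFT on steps of this kind lowered the energy of the saddle point by three tenths of a kcal/mol.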